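Student: In `[H]/N=[CH:9]/[O:1]/[CH:3]=[CH:7]/C>>[H]/N=[CH:9]/[CH:7](C)[CH:3]=[O:1]`, C9-C7 has to form and C9-O1 has to break; what goes with those two bonds, and what margin do I keep on a further step of this sort?

Tutor: The steps classed with this one are steps that start from one molecule, taken from a public data set and computed anew; they share one pattern of bonds with it: a carbon-carbon bond forms, a carbon-oxygen bond breaks, a carbon-oxygen single bond becomes a double bond and a carbon-carbon double bond becomes a single bond. Membership goes by the changing bonds and by which of them share an atom, not by what else the molecule bears; the largest member has 10 non-hydrogen atoms.

Take the reactant along its chain, an open chain of six non-hydrogen atoms. At one end stands a nitrogen that carries one hydrogen and is double-bonded to C9. C9 carries one hydrogen of its own and a single bond to O1. O1 bridges C9 and C3. C3 carries one hydrogen and is double-bonded to C7, and C7 carries one hydrogen and the methyl group that ends the chain. Four atoms react: C9, O1, C3 and C7. The nitrogen is bonded to C9 alone and stands outside this set. C3-O1 rises to a double bond, and C3-C7 drops to a single bond. At the saddle point, C9, O1, C3 and C7 form a ring of four atoms. The product is a branched open chain: C7 now bears C9, C3, the methyl group and one hydrogen, while C3 has become an aldehyde carbon with O1 as its terminal oxygen.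

One level throughout, B3LYP-D3(BJ)/def2-SVP, gas phase, geometries and harmonic frequencies included; in this class one molecule passes through the saddle point; each barrier is taken from the minimum at the reactant end of the path. A barrier with zero-point energy is the electronic barrier plus the change in the energy that vibrations retain at absolute zero. -2.6 kcal/mol: that is the correction of this step, whose barrier is 60.0 kcal/mol in electronic energy and 57.4 kcal/mol with zero-point energy. 79 steps of the class are counted: their median correction is -2.3 kcal/mol, and four of five run from -3.1 kcal/mol to -1.4 kcal/mol; this step's correction lies inside that range. With only the electronic barrier of a further step in hand: take off 2.3 kcal/mol, keep 0.9 kcal/mol as margin; at least four of five counted steps lay inside. Checked on this step itself: 57.7 kcal/mol from the rule, 57.4 kcal/mol from the calculation, a distance of 0.3 kcal/mol, inside the margin.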